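The bonds that have to be made and broken are read from the atom labels of the reaction as drawn, `C[C:8](C)=[N+:5]=[N-:6].C/[CH:2]=[CH:3]/CO>>C[C:8]1(C)[N:5]=[N:6][C@@H:2](C)[C@@H:3]1CO`. As drawn, from left to right, this step is a 1,3-dipolar cycloaddition of a diazo compound to an alkene. Two bonds form, C8-C3 and N6-C2. No bond breaks in the drawing; C8-N5 drops to a single bond, and C3-C2 drops to a single bond. On the left stands the diazo compound `C[C:8](C)=[N+:5]=[N-:6]`, in which C8 carries two methyl groups and is doubly bonded to N5. N5 bears the formal positive charge, and N6, at the end of the chain, bears the formal negative charge. Beside it stands the alkene `C/[CH:2]=[CH:3]/CO`, an open chain of four carbons. Its double bond joins C2, which carries a methyl group, to C3, which carries a hydroxymethyl group, and these two groups are drawn trans. On the right stands one molecule without formal charges, `C[C:8]1(C)[N:5]=[N:6][C@@H:2](C)[C@@H:3]1CO`, a ring of five atoms in the order C8, N5, N6, C2, C3, with a double bond between N5 and N6. Of the diazo chain, the end atoms C8 and N6 acquire new partners, while N5 acquires none. C2 and C3 each acquire one new partner, each retains one hydrogen, and both are drawn as stereocentres.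

The two levels differ in how the energy is computed, not in the structures: the geometries are those of B3LYP-D3(BJ)/def2-SVP; the comparison is of electronic energies in the gas phase; reaction energies are differences between the separate, relaxed molecules of the two sides. At B3LYP-D3(BJ)/def2-SVP this step's reaction energy is -36.5 kcal/mol; at B3LYP-D3(BJ)/def2-TZVP it is -32.0 kcal/mol; the shift is +4.5 kcal/mol. Within the class, over 719 counted steps, the median shift is +4.7 kcal/mol, with eight of ten between +3.8 kcal/mol and +6.3 kcal/mol; among those counted, this step lies inside that span. For a further step of this class, the reaction energy at B3LYP-D3(BJ)/def2-TZVP is estimated as the one at B3LYP-D3(BJ)/def2-SVP plus 4.7 kcal/mol, give or take 1.6 kcal/mol (how far that span reaches from its median); what the margin covers is the shift's spread among the counted steps, not the error of either level. This step by the rule: -36.5 kcal/mol plus 4.7 kcal/mol comes to -31.8 kcal/mol; at B3LYP-D3(BJ)/def2-TZVP the calculation gives -32.0 kcal/mol; the difference, 0.2 kcal/mol, is inside the margin. This step's reaction energy is better taken from ωB97M-V/def2-TZVP, which on the same geometries gives -43.7 kcal/mol.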